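`CC(C)(C)[C:9]#[N+:6][N-:1]C.FC(F)(F)[C:2]#[CH:8]`

If the group on C2 is the one thing that varies across these four reactions, what else changes along with the barrier?

Let us begin with the drawing, before any energy. Here is the trifluoromethyl member as a labelled reaction: `CC(C)(C)[C:9]#[N+:6][N-:1]C.FC(F)(F)[C:2]#[CH:8]>>CC(C)(C)[c:9]1[n:6][n:1](C)[c:2](C(F)(F)F)[cH:8]1`. One reactant is `CC(C)(C)[C:9]#[N+:6][N-:1]C`. Read it from the left: a tert-butyl group on C9, a triple bond from C9 to N6, and then N1, which bears a methyl group. N6 carries a formal positive charge and N1 a formal negative charge. The other reactant is `FC(F)(F)[C:2]#[CH:8]`: a triple bond joins C2 and C8, with the trifluoromethyl group on C2 and a hydrogen on C8.

Now the bonds. In all four members the same two bonds form, C9-C8 and N1-C2. Each product as drawn has a ring of five atoms, C9, N6, N1, C2 and C8, as you can trace in `C[n:1]1[n:6][c:9](C(C)(C)C)[cH:8][c:2]1C(F)(F)F`. C9-N6 and C8-C2, drawn triple in the reactants, are both ring bonds there. In every product C2 is bonded to N1, the nitrogen with the methyl group, and C8 is bonded to C9, the carbon with the tert-butyl group.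

What differs from member to member? The reactant with the tert-butyl group is identical in all four. The change sits on the other reactant, directly on C2, one of its two atoms that take up a new bond. C8, the other one, keeps its hydrogen throughout. The methylthio member starts from `C#CSC`, the hydroxymethyl member from `C#CCO`, and the methoxy member from `C#COC`.

It helps to sort them by the atom bound to C2. In the trifluoromethyl and hydroxymethyl members that atom is a carbon, which bears three fluorines in the one case and an oxygen with its hydrogen, plus two hydrogens, in the other. In the methylthio member it is a sulfur and in the methoxy member an oxygen, each carrying a methyl group.

That leaves several questions open. How high is the barrier in each member? Does the reaction energy change with it? And what do the two new bonds look like at the saddle point?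

We need one convention for all the energies: energies are given in electronic energy at ωB97M-V/def2-TZVP//B3LYP-D3(BJ)/def2-SVP in the gas phase and a barrier is counted from the complex of the two partners, unless something else is named. With that in hand, we can put the four members in a row. In rising order of the barrier in electronic energy above the complex of the two partners at ωB97M-V/def2-TZVP//B3LYP-D3(BJ)/def2-SVP in the gas phase: the trifluoromethyl member, 5.7 kcal/mol; the methylthio member, 7.7 kcal/mol; the methoxy member, 11.5 kcal/mol, and the hydroxymethyl member, 12.0 kcal/mol, about the same. Across the series the calculation finds a range of 6.3 kcal/mol between the lowest and the highest value of the barrier in electronic energy above the complex of the two partners at ωB97M-V/def2-TZVP//B3LYP-D3(BJ)/def2-SVP in the gas phase in the series.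

Now the reaction energies. In rising order of the reaction energy in electronic energy between the minima at the two ends of the path at ωB97M-V/def2-TZVP//B3LYP-D3(BJ)/def2-SVP in the gas phase: the methoxy member, -117.1 kcal/mol; the trifluoromethyl member, -115.0 kcal/mol; the methylthio member, -109.8 kcal/mol; the hydroxymethyl member, -105.4 kcal/mol. Does the reaction energy go along with the barrier here? Among the four members, in three of the five pairs that differ in both, the lower barrier in electronic energy above the complex of the two partners at ωB97M-V/def2-TZVP//B3LYP-D3(BJ)/def2-SVP in the gas phase goes with the lower reaction energy between the minima at the two ends of the path, in the other two with the higher: the two do not go one way together.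

Now turn to the saddle point itself. For what comes next, the bond orders are of Wiberg's kind, in the IAO basis, at B3LYP-D3(BJ)/def2-SVP. Start with the place on the path: the transition state is early in all four members.

Which of the two new bonds has come further within each member? Take them one at a time. For the trifluoromethyl member, C9-C8 has covered 14% of the way to its product bond order at the transition state of the trifluoromethyl member, and N1-C2 has covered 12% of the way to its product bond order. At the transition state of the trifluoromethyl member, C9-C8 and N1-C2 are about equally far along. The methoxy member is next: C9-C8 has covered 15% of the way to its product bond order at the transition state of the methoxy member, and N1-C2 has covered 13% of the way to its product bond order. C9-C8 and N1-C2 are about equally far along at the transition state of the methoxy member. In the methylthio member, C9-C8 has covered 17% of the way to its product bond order at the transition state of the methylthio member, and N1-C2 has covered 11% of the way to its product bond order. For the hydroxymethyl member, C9-C8 has covered 19% of the way to its product bond order at the transition state of the hydroxymethyl member, and N1-C2 has covered 13% of the way to its product bond order.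

Bond orders are one way of looking at the saddle point, and distances are another. For N1-C2 the optimised structures have an N1-C2 distance of 2.43 Å at the transition state of the trifluoromethyl member and an N1-C2 distance of 2.54 Å at the transition state of the methylthio member, and beside these stand an N1-C2 distance of 2.55 Å at the transition state of the hydroxymethyl member and an N1-C2 distance of 2.46 Å at the transition state of the methoxy member. Does the N1-C2 distance go along with the barrier here? Among the four members, in two of the three pairs that differ in both, the lower barrier in electronic energy above the complex of the two partners at ωB97M-V/def2-TZVP//B3LYP-D3(BJ)/def2-SVP in the gas phase goes with the shorter N1-C2 distance at the transition state, in the other one with the longer: the two do not go one way together; in two further pairs the barrier differs though that distance does not.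

The remaining distance is C9-C8. In rising order of the length of C9-C8 at the transition state: the hydroxymethyl member, 2.26 Å; the methylthio member, 2.31 Å; the methoxy member, 2.38 Å, and the trifluoromethyl member, 2.40 Å, about the same. Does the C9-C8 distance go along with the barrier here? Among the four members, in three of the four pairs that differ in both, the lower barrier in electronic energy above the complex of the two partners at ωB97M-V/def2-TZVP//B3LYP-D3(BJ)/def2-SVP in the gas phase goes with the longer C9-C8 distance at the transition state, in the other one with the shorter; in one further pair the barrier differs though that distance does not.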